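`Fc1cc(F)cc([C:1]#[CH:8])c1.C1CO[BH:3]O1`

On C1 of the alkyne sits an aryl ring, on C8 a hydrogen, and on B3 of the borane stand two oxygens and H3, in the reaction as drawn: `Fc1cc(F)cc([C:1]#[CH:8])c1.C1CO[BH:3]O1>>Fc1cc(F)cc(/[CH:1]=[CH:8]/[B:3]2OCCO2)c1`.

The step drawn here, read from left to right, is a hydroboration of an alkyne by a free monomeric borane, boron and hydrogen adding to one side over four centres.

What is the aryl ring? It is a benzene ring with two fluorines, each meta to the ring carbon that bears C1. C8-C1 is a triple bond at the end of the chain, and C8 is the terminal carbon.

What is the borane? Its ring has five members: one boron, two oxygens and two methylene carbons, with each oxygen joined to boron and to one methylene carbon. B3 is that boron, and H3 is its one bond outside the ring.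

Which bonds change? Two bonds form and one breaks. C8-B3 forms between the terminal carbon and boron. C1-H3 forms at the carbon that holds the aryl ring. B3-H3 breaks, and the hydrogen passes from boron to carbon. C8-C1 is drawn triple in the alkyne and double in the product.

What is new in the product? It is an alkene, drawn as the E isomer, with the aryl ring and boron on opposite sides of C8-C1. C1 now bears the aryl ring and the former H3, and C8 bears its hydrogen and B3.

Electronic energies in the gas phase, barriers from the separated molecules; both levels on geometries from B3LYP-D3(BJ)/def2-SVP.

33.3 kcal/mol at B3LYP-D3(BJ)/def2-SVP, 35.5 kcal/mol at ωB97M-V/def2-TZVP: this step's barrier moves by +2.2 kcal/mol between the two.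

In its class 126 steps are computed alike, median move +2.0 kcal/mol; eight of ten are found in the span from +1.1 kcal/mol to +3.4 kcal/mol: this step lies inside that span.

The barrier at ωB97M-V/def2-TZVP of a next step computed alike is estimated by its barrier at B3LYP-D3(BJ)/def2-SVP with the class's median added, give or take 1.4 kcal/mol: of the steps counted, eight of ten or more bear that out.

With nothing added this step's barriers at B3LYP-D3(BJ)/def2-SVP and at ωB97M-V/def2-TZVP lie 2.2 kcal/mol apart; the sum with the median is 35.3 kcal/mol, 0.2 kcal/mol the distance left: within the allowance.

This step does not belong to the 126 steps counted.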